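How far apart do the barriers for this step lie when its saddle point is taken to other levels of theory?

Start with the step as drawn: `COC(=O)[C:3]1=[CH:2][C@H:6]2C[C@H](c3ccsc3)[C@@H:4]1[O:1][C:9]2=O>>COC(=O)[C:3]1=[CH:4][C@@H](c2ccsc2)C[CH:6]=[CH:2]1.O=[C:9]=[O:1]`. C3 carries the methyl ester group and a double bond to C2. C4 stands next to C3 and carries O1, while C6 stands next to C2 and carries C9, the carbon of the ring carbonyl group. The thiophene ring sits on the carbon next to C4, and a methylene group links that carbon to C6. So a six-membered carbon ring is bridged across C4 and C6 by O1 and C9. On the right, that bridge has left as carbon dioxide. C6-C9 breaks and C4-O1 breaks. O1-C9 gains double-bond character, C6-C2 rises to a double bond, C3-C4 rises to a double bond, and C2-C3 drops to a single bond.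

The step drawn here, read from left to right, is a retro-Diels-Alder loss of carbon dioxide from the bicyclic adduct of a 2-pyrone and an alkene.

The saddle point and the minima on both sides were optimised at B3LYP-D3(BJ)/def2-SVP in the gas phase, and every other level is a single point on those geometries. That leaves three open questions. How high is the barrier at each level? What reaction energy comes with it? How far does each barrier stand from the value at the geometry's own level?

Unless something else is named, an energy here is an electronic energy at B3LYP-D3(BJ)/def2-SVP in the gas phase and a barrier is counted from the reactant at its lowest located minimum.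

For the saddle point as optimised, the calculation finds a barrier that comes to 32.8 kcal/mol above the reactant at its lowest located minimum, in electronic energy at B3LYP-D3(BJ)/def2-SVP in the gas phase. The two sides of the step show a reaction energy of -2.4 kcal/mol between the separate, relaxed molecules of the two sides, in electronic energy at B3LYP-D3(BJ)/def2-SVP in the gas phase.

Now keep the functional and change the basis set alone, which leads to B3LYP-D3(BJ)/6-31G(d). The saddle point here has a barrier that comes to 32.6 kcal/mol above the reactant at its lowest located minimum, in electronic energy at B3LYP-D3(BJ)/6-31G(d)//B3LYP-D3(BJ)/def2-SVP in the gas phase. For the two sides, the computed value is a reaction energy of -1.0 kcal/mol between the separate, relaxed molecules of the two sides, in electronic energy at B3LYP-D3(BJ)/6-31G(d)//B3LYP-D3(BJ)/def2-SVP in the gas phase. From B3LYP-D3(BJ)/def2-SVP to B3LYP-D3(BJ)/6-31G(d)//B3LYP-D3(BJ)/def2-SVP the barrier, counted from the reactant at its lowest located minimum, moves by 0.2 kcal/mol: the two values count as about the same; both barriers are in electronic energy in the gas phase.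

Next comes PBE0-D3(BJ)/def2-TZVP, which differs from the geometry's own level in functional and in basis set. Its single point on the saddle point yields a barrier that comes to 36.9 kcal/mol above the reactant at its lowest located minimum, in electronic energy at PBE0-D3(BJ)/def2-TZVP//B3LYP-D3(BJ)/def2-SVP in the gas phase. Across the whole step, the calculation arrives at a reaction energy of 0.2 kcal/mol between the separate, relaxed molecules of the two sides, in electronic energy at PBE0-D3(BJ)/def2-TZVP//B3LYP-D3(BJ)/def2-SVP in the gas phase. From B3LYP-D3(BJ)/def2-SVP to PBE0-D3(BJ)/def2-TZVP//B3LYP-D3(BJ)/def2-SVP the barrier, counted from the reactant at its lowest located minimum, rises by 4.1 kcal/mol; both barriers are in electronic energy in the gas phase.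

Another single point on the saddle point yields a barrier that comes to 37.5 kcal/mol above the reactant at its lowest located minimum, in electronic energy at ωB97X-D/6-311+G(d,p)//B3LYP-D3(BJ)/def2-SVP in the gas phase. The two sides of the step now show a reaction energy of -4.1 kcal/mol between the separate, relaxed molecules of the two sides, in electronic energy at ωB97X-D/6-311+G(d,p)//B3LYP-D3(BJ)/def2-SVP in the gas phase. From B3LYP-D3(BJ)/def2-SVP to ωB97X-D/6-311+G(d,p)//B3LYP-D3(BJ)/def2-SVP the barrier, counted from the reactant at its lowest located minimum, rises by 4.7 kcal/mol; both barriers are in electronic energy in the gas phase.

The final single point on the saddle point has a barrier that comes to 39.9 kcal/mol above the reactant at its lowest located minimum, in electronic energy at ωB97M-V/def2-TZVP//B3LYP-D3(BJ)/def2-SVP in the gas phase. For the two sides, this single point yields a reaction energy of -1.2 kcal/mol between the separate, relaxed molecules of the two sides, in electronic energy at ωB97M-V/def2-TZVP//B3LYP-D3(BJ)/def2-SVP in the gas phase. From B3LYP-D3(BJ)/def2-SVP to ωB97M-V/def2-TZVP//B3LYP-D3(BJ)/def2-SVP the barrier, counted from the reactant at its lowest located minimum, rises by 7.1 kcal/mol; both barriers are in electronic energy in the gas phase.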